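`CC(C)/[CH:6]=[S+:3]/[O-:4].FC(F)(F)[C:2]#[CH:9]>>CC(C)[C@H:6]1[S:3][O:4][CH:9]=[C:2]1C(F)(F)F`

`Fc1cccc(/[CH:6]=[S+:3]/[O-:4])c1.FC(F)(F)[C:2]#[CH:9]>>Fc1cccc([C@@H:6]2[S:3][O:4][CH:9]=[C:2]2C(F)(F)F)c1`

The two reactions shown share their class: either one, taken from left to right as drawn, is a 1,3-dipolar cycloaddition of a sulfine (a thiocarbonyl oxide) to an alkyne.

The isopropyl member and the 3-fluorophenyl member use the same alkyne, `[CH:9]#[C:2]C(F)(F)F`, and in both the sulfine brings the same three-atom chain of C6, S3 and O4. The left-hand side of each reaction holds two separate molecules. One is the sulfine, with a double bond between C6 and S3, a formal plus on S3 and a formal minus on O4. The other is the alkyne, with a triple bond between C2 and C9; C2 carries the trifluoromethyl group and C9 carries a hydrogen. The right-hand side of each reaction holds one molecule with a five-membered ring, running C6, S3, O4, C9, C2 and back to C6.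

The right-hand side has two bonds that the left-hand side lacks: C6-C2 and O4-C9. No bond is gone entirely. C6-S3 drops to a single bond, C2-C9 is a double bond in the ring where the alkyne has a triple bond, and the formal charges on S3 and O4 are gone.

The one group that is changed sits on C6, an atom whose bonds change, and it stays there on both sides. The isopropyl member has an isopropyl group on C6, and the 3-fluorophenyl member has a 3-fluorophenyl group, joined through a ring carbon. On the right-hand side, C6 is the ring atom between S3 and C2. The fluorine is further off, on the benzene ring, with one ring carbon between its own carbon and the carbon bonded to C6.

The structures of reactants and products were optimised once, in the gas phase, and both media use them; reaction energies are ranked with their signs, the more negative being the lower, and not ranked at 1.0 kcal/mol or less apart; a reaction energy is, for both members, the difference between the separate, relaxed molecules of the two sides, left-hand side subtracted from right-hand side; the reaction energies compared are electronic ones, from the single level B3LYP-D3(BJ)/def2-SVP.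

For the reaction energy in the gas phase the calculation returns -75.5 kcal/mol for the isopropyl member and -70.3 kcal/mol for the 3-fluorophenyl member; the two differ by 5.2 kcal/mol, with the isopropyl member the lower.

In a conductor-like polarizable continuum model of acetonitrile, -70.6 kcal/mol is computed as the reaction energy of the isopropyl member, -66.5 kcal/mol as that of the 3-fluorophenyl member: a difference of 4.1 kcal/mol, and the isopropyl member lies lower.

On paper, the 3-fluorophenyl member's reaction forwards and the isopropyl member's backwards add up to an exchange, whose energy is the 3-fluorophenyl member's reaction energy less the isopropyl member's.

Putting the conductor-like model of acetonitrile in place of the gas phase shifts the isopropyl member's reaction energy by +4.9 kcal/mol and the 3-fluorophenyl member's by +3.8 kcal/mol; the difference between the two changes by 1.1 kcal/mol, from +5.2 kcal/mol to +4.1 kcal/mol.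

From 461 reactions of this class 566 pairs were formed and counted: the median shift of a reaction energy is 4.7 kcal/mol in size, the median change of a difference 0.5 kcal/mol; eight in ten differences change by 1.0 kcal/mol or less; a lower member is named in the gas phase in 435 pairs; in the conductor-like model of acetonitrile that member stays lower in 411, gives way in 1, and the call is too close in 23; this pair is part of that count.

If the pair is a new one of this class, take the difference as it stands in the gas phase and use that value in the conductor-like model of acetonitrile: eight pairs out of ten stay within 1.0 kcal/mol; the lower member stays the lower in 411 of 435 pairs that can be ranked; for a single reaction energy the median shift is 4.7 kcal/mol, two times the difference's 0.5 kcal/mol or more; the accuracy of the continuum model is not what these counts test.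

This pair's own difference changes by 1.1 kcal/mol between the two settings, outside the rule's 1.0 kcal/mol; the ranking is the same both times: the isopropyl member lies lower in the gas phase and in the conductor-like model of acetonitrile.

How often such an estimate holds was counted on some computed cases of the class; for further cases it may hold less often.

Oxidised sulfur needs a larger basis than def2-SVP. With the geometries unchanged, a better level, ωB97M-V/def2-TZVP, gives gas-phase reaction energies of -61.2 kcal/mol for the isopropyl member and -59.6 kcal/mol for the 3-fluorophenyl member. In acetonitrile, by the same solvent shifts as above, they become -56.3 kcal/mol for the isopropyl member and -55.8 kcal/mol for the 3-fluorophenyl member, so there the two reaction energies are too close to rank.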